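Bonds to track in `C[C@@H:1]1[CH:6]=[C:2](c2cccc(F)c2)[CH2:4][S:3]1(=O)=O>>C/[CH:1]=[CH:6]/[C:2](c1cccc(F)c1)=[CH2:4].O=[S:3]=O`: C1-S3 and C4-S3 have to break, and the carbon skeleton has to rearrange its double bonds; the list holds no bond between previously unbonded atoms.

The step drawn here, read from left to right, is a cheletropic loss of sulfur dioxide from a 3-sulfolene to a diene.

Notes on the reactant. It is a five-membered ring of four carbons and one sulfur. Going round it: S3, C1, C6, C2, C4, and back to S3. S3 carries two doubly bonded oxygens and sits between the two carbons that lose it, C1 on one side and C4 on the other. C1 is a stereocentre, drawn with a defined configuration, and bears a methyl group and one hydrogen. C4 is a plain methylene carbon. The ring double bond lies between C6 and C2. C6 bears one hydrogen. C2 bears the aryl group, a phenyl ring with a fluorine meta to the ring carbon attached to C2. So the two carbons bonded to sulfur are different: C1 is substituted by methyl, C4 by hydrogens alone. The aryl group stands on the alkene carbon next to C4.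

Now the changes. C1-S3 breaks and C4-S3 breaks, in the same step. C1-C6 rises to a double bond. C2-C4 rises to a double bond. C6-C2 drops to a single bond. The two oxygens stay on S3 throughout, and those sulfur-oxygen bonds are off the list of changes.

New in the products: an open chain with two double bonds joined through C6-C2. C1 is now an alkene carbon with its methyl group and one hydrogen, and the methyl group is drawn trans to C2 across C1-C6. C4 is now a terminal methylene, and C2 keeps the aryl group. S3 ends up in free sulfur dioxide.

Both barriers count from the reactant at its lowest located minimum, at B3LYP-D3(BJ)/def2-SVP, with geometries and harmonic frequencies of that level, as an ideal gas at 298.15 K and 1 atm; in this class one molecule passes through the saddle point.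

Added here are the changes in zero-point energy and thermal enthalpy and the entropy term, which is minus the temperature times the change in entropy.

This reaction's barrier: 19.4 kcal/mol in electronic energy, 16.9 kcal/mol in free energy; the correction is -2.5 kcal/mol.

By itself the entropy term is -0.7 kcal/mol: on one molecule's way to the saddle point, translation and nearly all rotation stay as they were.

Four in five of 488 counted reactions of the class show a correction from -3.3 kcal/mol to -1.8 kcal/mol, median -2.6 kcal/mol; here it lies inside that range.

For a further reaction of the class: its electronic barrier less 2.6 kcal/mol, margin 0.8 kcal/mol: enough in at least four of five counted reactions.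

Here: 19.4 kcal/mol less 2.6 kcal/mol leaves 16.8 kcal/mol, against 16.9 kcal/mol computed: 0.1 kcal/mol apart, inside the margin. On the same geometries the more reliable ωB97M-V/def2-TZVP gives this step an electronic barrier of 32.3 kcal/mol.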